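`c1c(cc(O)c([C@@H](c2c[c:1]c(OC[CH:8]=[CH2:3])c(C(C)=O)c2O)c2c(O)c(C(=O)C)c(cc2)O)c1)O`

Look at two bonds today: C3-C1 and C3-C8. Here is the reaction as drawn: `c1c(cc(O)c([C@@H](c2c[c:1]c(OC[CH:8]=[CH2:3])c(C(C)=O)c2O)c2c(O)c(C(=O)C)c(cc2)O)c1)O>>O=C(c1c(c(ccc1O)[C@H](c1c[c:1]2c(c(C(C)=O)c1O)OC[CH:8][CH2:3]2)c1c(cc(cc1)O)O)O)C`. What has to be made? C3-C1 forms, a new bond between the terminal methylene carbon of the allyl group and the ring carbon C1. What has to give? C3-C8 becomes a single bond. Does anything break? As drawn, nothing does. The change drawn is an attack of an aryl radical on an allyl group that closes a six-membered ring.

Now, who are the neighbours? You can see that C1 carries the open valence on its ring. The ring carbon beside C1 holds the oxygen of the allyl group, and the next ring carbon along holds an acetyl group. From that oxygen the chain runs through a methylene group to C8 and on to C3. In the product the open valence sits on C8, which carries one hydrogen.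

Two questions for you. How close do C3 and C1 come at the saddle point? And how much has C3-C8 stretched there? For comparison, take C3-C8 at 1.32 Å at the reactant end of the path. Now the forming bond: the calculation shows C3-C1 at 2.33 Å in the transition state and C3-C8 at 1.34 Å in the transition state. For the finished ring you read C3-C1 at 1.51 Å at the product end and C3-C8 at 1.48 Å in the path's last minimum.

How high does the barrier lie, then? One word on the energies: barriers start from the minimum on the reactant side, in gas-phase free energy (1 atm, 298 K, low modes after Grimme). The neural network potential OrbMol v2 yielded coordinates and energies. The step costs an 8.6 kcal/mol barrier. And where does the step finish? It comes out with a reaction energy of -36.5 kcal/mol between the minima at either end. The barrier is that of a single initial conformer. The potential was trained to match ωB97M-V in def2-TZVPD.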